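Exam question: describe how the two partners in `CC[C:8]#[N+:9][CH2-:4].C[C:3]#[C:7]c1ccccc1F>>CC[C:8]1=[N:9][CH2:4][C:3](C)=[C:7]1c1ccccc1F` join and give the height of the barrier.

Answer: two bonds form, C8-C7 and C4-C3, and no bond breaks as drawn. C8-C7 joins the carbon that bears the ethyl group to the alkyne carbon that bears the fluorophenyl ring. C4-C3 joins the methylene end of `[CH2-:4][N+:9]#[C:8]CC` to the alkyne carbon that bears the methyl group. C7-C3 is drawn triple in `C[C:3]#[C:7]c1ccccc1F` and double in the ring of the product. C4-N9 is drawn single on both sides of the arrow. On the left N9 carries a formal plus charge and C4 a formal minus charge; on the right every atom is drawn neutral. N9 is drawn triple to C8 on the left and double to C8 on the right. The ethyl group stays on C8, the methyl group on C3 and the fluorophenyl ring on C7. The product `CC[C:8]1=[N:9][CH2:4][C:3](C)=[C:7]1c1ccccc1F` holds a five-membered ring with one nitrogen in it. Its atoms run C8, N9, C4, C3, C7 and back to C8.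

The step drawn here, read from left to right, is a 1,3-dipolar cycloaddition of a nitrile ylide to an alkyne. The path has a single stage.

Energies and bond orders come in from here. Unless something else is named, an energy here is an electronic energy at B3LYP-D3(BJ)/def2-SVP in the gas phase, and a barrier is counted from the complex of the two partners. The charges are IAO charges and the bond orders are of Wiberg's kind, in the IAO basis.

The atoms to watch along the path are the pairs C8 with C7 and C4 with C3. Once 24% of the stretch of the path in which the bonds change lies behind, the electronic energy at B3LYP-D3(BJ)/def2-SVP in the gas phase has come to 12.8 kcal/mol above the complex of the two partners; C8-C7 measures 2.51 Å (bond order 0.14), C4-C3 measures 2.53 Å (0.18).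

Where does the transition state lie? The transition state comes at 27% of the stretch of the path in which the bonds change.

How far have the two forming bonds come at that point? At the transition state the two forming bonds stand, on average, at 18% of their change in bond order; under 40% counts as early and over 60% as late, so it is early; the per cent of the stretch measures something else, the place on the way.

How high is the barrier? The calculation gives the step a barrier of 12.8 kcal/mol above the complex of the two partners, in electronic energy at B3LYP-D3(BJ)/def2-SVP in the gas phase. Beside it stands a barrier of 14.1 kcal/mol above the complex of the two partners, in electronic energy at ωB97M-V/def2-TZVP//B3LYP-D3(BJ)/def2-SVP in the gas phase.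

What do C8-C7 and C4-C3 measure at the middle of that stretch? Once 50% of the stretch of the path in which the bonds change lies behind, the electronic energy at B3LYP-D3(BJ)/def2-SVP in the gas phase has come to 4.3 kcal/mol above the complex of the two partners; C8-C7 measures 2.27 Å (bond order 0.43), C4-C3 measures 2.12 Å (0.55).

Then C8-C7 and C4-C3 again, at a point near the close of the stretch. Once 97% of that stretch lies behind, the energy has come to -58.1 kcal/mol; C8-C7 measures 1.68 Å (bond order 0.95), C4-C3 measures 1.53 Å (0.99).

From the point at 97% of that stretch the energy has 25.3 kcal/mol yet to fall to the minimum at the product end of the path. In the calculation the step has a -83.4 kcal/mol reaction energy between the minima at the two ends of the path, in electronic energy at B3LYP-D3(BJ)/def2-SVP in the gas phase.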